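Three bonds are at stake in `C[C:11]1=[CH:10][CH2:3][CH:1]=[C:2](c2ccccc2Cl)[CH2:8]1>>C[c:11]1[cH:10][cH:3][cH:1][c:2](-c2ccccc2Cl)[cH:8]1.[H][H]`: H3-H8 forms, while H3-C3 and C8-H8 break. The step drawn here, read from left to right, is a loss of dihydrogen from a cyclohexa-1,4-diene to an arene.

What does the ring look like as drawn? It has six carbons: C1, C2, C8, C11, C10 and C3. C3 and C8 stand opposite each other in the ring, and each carries two hydrogens in the diene. H3 leaves from C3 and H8 leaves from C8. A methyl group sits on C11 and the chlorophenyl group on C2. C10-C11 and C2-C1 are drawn as the double bonds of the ring. C3-C10, C3-C1, C11-C8 and C8-C2 are drawn single on the left and gain double-bond character in the arene.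

Where does the energy of this change come from? The saddle point and the minima on both sides were optimised at B3LYP-D3(BJ)/def2-SVP in the gas phase. Each of the other levels is a single point on those geometries. That leaves three open questions. What does each other level do to the barrier of this one saddle point? How high is the barrier at each level? And what becomes of the reaction energy?

What follows is electronic energy at B3LYP-D3(BJ)/def2-SVP in the gas phase wherever nothing else is named, with each barrier counted from the minimum at the reactant end of the path.

The shifts come first. Take the dispersion term away from the geometry's own level, and what remains is B3LYP/def2-SVP. At B3LYP-D3(BJ)/def2-SVP, in electronic energy, the D3(BJ) dispersion term lowers the barrier, counted from the minimum at the reactant end of the path, by 2.9 kcal/mol.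

The next level, ωB97X-D/def2-SVP, keeps the basis set of the geometry's own level. Going from B3LYP-D3(BJ)/def2-SVP to ωB97X-D/def2-SVP//B3LYP-D3(BJ)/def2-SVP, in electronic energy in the gas phase, raises the barrier, counted from the minimum at the reactant end of the path, by 5.6 kcal/mol.

Two levels remain, each with another basis set. The first of them is M06-2X/def2-TZVP. Going from B3LYP-D3(BJ)/def2-SVP to M06-2X/def2-TZVP//B3LYP-D3(BJ)/def2-SVP, in electronic energy in the gas phase, raises the barrier, counted from the minimum at the reactant end of the path, by 4.9 kcal/mol. The second is PBE0-D3(BJ)/def2-TZVP. Going from B3LYP-D3(BJ)/def2-SVP to PBE0-D3(BJ)/def2-TZVP//B3LYP-D3(BJ)/def2-SVP, in electronic energy in the gas phase, moves the barrier, counted from the minimum at the reactant end of the path, by 0.3 kcal/mol, which counts as about the same.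

How high, then, is the barrier itself? Here are the levels again, in the same order. The loss of H3 and H8 starts from a 45.5 kcal/mol barrier in electronic energy above the minimum at the reactant end of the path at B3LYP-D3(BJ)/def2-SVP in the gas phase. Next, the same saddle point carries a 48.4 kcal/mol barrier in electronic energy above the minimum at the reactant end of the path at B3LYP/def2-SVP//B3LYP-D3(BJ)/def2-SVP in the gas phase. The third entry in the series is a 51.1 kcal/mol barrier in electronic energy above the minimum at the reactant end of the path at ωB97X-D/def2-SVP//B3LYP-D3(BJ)/def2-SVP in the gas phase. The fourth is a 50.4 kcal/mol barrier in electronic energy above the minimum at the reactant end of the path at M06-2X/def2-TZVP//B3LYP-D3(BJ)/def2-SVP in the gas phase. The series of barriers closes with a 45.8 kcal/mol barrier in electronic energy above the minimum at the reactant end of the path at PBE0-D3(BJ)/def2-TZVP//B3LYP-D3(BJ)/def2-SVP in the gas phase.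

Now the reaction energies, taken in the same order of levels. The step from the diene to the arene and dihydrogen opens with a reaction energy in electronic energy between the minima at the two ends of the path at B3LYP-D3(BJ)/def2-SVP in the gas phase that comes to -1.3 kcal/mol. Then comes a reaction energy in electronic energy between the minima at the two ends of the path at B3LYP/def2-SVP//B3LYP-D3(BJ)/def2-SVP in the gas phase that comes to -1.0 kcal/mol. The third entry is a reaction energy in electronic energy between the minima at the two ends of the path at ωB97X-D/def2-SVP//B3LYP-D3(BJ)/def2-SVP in the gas phase that comes to 3.4 kcal/mol. The fourth is a reaction energy in electronic energy between the minima at the two ends of the path at M06-2X/def2-TZVP//B3LYP-D3(BJ)/def2-SVP in the gas phase that comes to -0.2 kcal/mol. The last entry is a reaction energy in electronic energy between the minima at the two ends of the path at PBE0-D3(BJ)/def2-TZVP//B3LYP-D3(BJ)/def2-SVP in the gas phase that comes to 1.5 kcal/mol.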